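`C/[CH:2]=[CH:3]/[CH:5]=[CH2:8].CO/[CH:1]=[CH:6]/C=O`

Start with what is drawn. The diene runs C2, C3, C5, C8, with a methyl group on C2 and a bare methylene end at C8. On the other partner, C1 carries a methoxy group and C6 carries a formyl group. Written out, the step is `C/[CH:2]=[CH:3]/[CH:5]=[CH2:8].CO/[CH:1]=[CH:6]/C=O>>CO[C@@H:1]1[CH2:8][CH:5]=[CH:3][C@@H:2](C)[C@H:6]1C=O`.

The step drawn here, read from left to right, is a Diels-Alder reaction.

C8-C1 forms, C2-C6 forms, and a six-membered ring closes. C1-C6 drops to a single bond, C3-C2 drops to a single bond, C8-C5 drops to a single bond, and C5-C3 rises to a double bond. The path here runs through the endo transition state, with a ring of six reacting atoms and with the aldehyde carbonyl group s-cis to the C1-C6 double bond.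

For the barrier, the forecaster assumed a plain diene adding to an unsaturated aldehyde as its baseline. It reasoned that the methoxy group on C1 would blunt the dienophile and push the barrier up, and that the methyl group on the diene terminus would do the same. For the reaction energy, the forecaster assumed a simple parent addition as its baseline. It reasoned that the product would give up the conjugation of the methoxy group and of the aldehyde, and that the adjacent methyl and aldehyde groups would trim the energy released.

Here the level is ωB97M-V/def2-TZVP//B3LYP-D3(BJ)/def2-SVP in the gas phase, energies are told in electronic energy and a barrier is measured from the separated molecules, save where something else is named.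

The saddle point sits at a barrier of 22.5 kcal/mol at ωB97M-V/def2-TZVP//B3LYP-D3(BJ)/def2-SVP in the gas phase, in electronic energy, above the separated molecules. The blind forecast of 22.0 kcal/mol for the barrier in electronic energy above the separated molecules at ωB97M-V/def2-TZVP//B3LYP-D3(BJ)/def2-SVP in the gas phase came out 0.5 kcal/mol too low, which counts as a hit.

Now the walk through the kinds of energy. The zero-point term comes next, with a barrier of 23.9 kcal/mol at ωB97M-V/def2-TZVP//B3LYP-D3(BJ)/def2-SVP in the gas phase, in electronic energy with zero-point energy, above the separated molecules. Then there is a barrier of 23.1 kcal/mol at ωB97M-V/def2-TZVP//B3LYP-D3(BJ)/def2-SVP in the gas phase, in enthalpy, above the separated molecules. The harmonic treatment gives a barrier of 36.9 kcal/mol at ωB97M-V/def2-TZVP//B3LYP-D3(BJ)/def2-SVP in the gas phase, in free energy (harmonic, 1 atm), above the separated molecules. Handling the low modes after Grimme leaves a barrier of 37.6 kcal/mol at ωB97M-V/def2-TZVP//B3LYP-D3(BJ)/def2-SVP in the gas phase, in free energy (low modes after Grimme, 1 atm), above the separated molecules.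

The standard state of a free energy for dissolved molecules is the reference concentration at which each species is counted, here unit molarity in place of a fixed gas pressure. On that scale the harmonic treatment has a barrier of 35.0 kcal/mol at ωB97M-V/def2-TZVP//B3LYP-D3(BJ)/def2-SVP in the gas phase, in free energy (harmonic, 1 M), above the separated molecules, and the Grimme treatment has a barrier of 35.7 kcal/mol at ωB97M-V/def2-TZVP//B3LYP-D3(BJ)/def2-SVP in the gas phase, in free energy (low modes after Grimme, 1 M), above the separated molecules.

Last, where the step leads. The path has a reaction energy of -35.6 kcal/mol at ωB97M-V/def2-TZVP//B3LYP-D3(BJ)/def2-SVP in the gas phase, in electronic energy, between the minima at the two ends of the path. The geometry method gives a reaction energy of -31.1 kcal/mol at B3LYP-D3(BJ)/def2-SVP in the gas phase, in electronic energy, between the minima at the two ends of the path. The two sides have a reaction energy of -34.3 kcal/mol at ωB97M-V/def2-TZVP//B3LYP-D3(BJ)/def2-SVP in the gas phase, in electronic energy, between the separate, relaxed molecules of the two sides. The blind forecast of -36.0 kcal/mol for the reaction energy in electronic energy between the separate, relaxed molecules of the two sides at ωB97M-V/def2-TZVP//B3LYP-D3(BJ)/def2-SVP in the gas phase came out 1.7 kcal/mol too low, which counts as a hit.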